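Which molecules meet in `COC(=O)[CH:7]=[N+:2]=[N-:1].CC[CH:3]=[S:4]>>CC[C@@H:3]1[N:1]=[N:2][C@H:7](C(=O)OC)[S:4]1`, which bonds are new on the product side, and which are gone? In `COC(=O)[CH:7]=[N+:2]=[N-:1]`, C7 carries a hydrogen and a methyl ester group and is doubly bonded to N2; N2 bears a formal positive charge and is doubly bonded to the terminal N1, which bears a formal negative charge. In `CC[CH:3]=[S:4]`, a thioaldehyde, C3 carries a hydrogen and an ethyl group and is doubly bonded to S4. As drawn, from left to right, this step is a 1,3-dipolar cycloaddition of a diazo compound to a thiocarbonyl group. The product `CC[C@@H:3]1[N:1]=[N:2][C@H:7](C(=O)OC)[S:4]1` is one neutral molecule, a five-membered ring running C3, N1, N2, C7, S4 and back to C3, with neither formal charge remaining. Two bonds form: C7-S4 joins the ester-bearing carbon of the diazo compound to the sulfur of the thioaldehyde, and N1-C3 joins the terminal nitrogen to the thiocarbonyl carbon. No pair of bonded atoms comes apart. C7-N2 drops to a single bond, and S4-C3 drops to a single bond. C3 and C7 each hold four different groups in the product, and the drawing fixes the configuration at both. The energies are electronic, in the gas phase; reaction energies are differences between the separate, relaxed molecules of the two sides; one set of geometries, optimised at B3LYP-D3(BJ)/def2-SVP, serves both levels. At B3LYP/def2-SVP this step's reaction energy is -18.0 kcal/mol; at B3LYP-D3(BJ)/def2-SVP it is -25.4 kcal/mol; that is a shift of -7.4 kcal/mol. Among the 71 steps counted for this class, the shift has its median at -8.1 kcal/mol; -9.5 kcal/mol to -6.2 kcal/mol holds eight of ten; this step is among those counted and lies inside that span. On a further step of the class, the estimate of the reaction energy at B3LYP-D3(BJ)/def2-SVP is the value at B3LYP/def2-SVP less 8.1 kcal/mol; the margin is 1.9 kcal/mol, as far as that span reaches from the median; what the margin covers is the shift's spread among the counted steps, not the error of either level. On this step: -18.0 kcal/mol less 8.1 kcal/mol gives -26.1 kcal/mol, against -25.4 kcal/mol at B3LYP-D3(BJ)/def2-SVP; 0.7 kcal/mol apart, inside the margin.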